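Notes for later, this one step only.

Start at the reactant end of the path, with every bond as drawn. The whole step as drawn: `CC(=O)[C:6]#[N+:9][O-:3].CO[C@H](C)[CH:8]=[O:5]>>CO[C@H](C)[C@H:8]1[O:3][N:9]=[C:6](C(C)=O)[O:5]1`.

As drawn, from left to right, this step is a 1,3-dipolar cycloaddition of a nitrile oxide to a carbonyl group.

Left partner: C6 is bonded to N9 and N9 to O3, with C6-N9 drawn as a triple bond, a positive charge on N9 and a negative charge on O3. C6 also carries the acetyl group. Right partner: C8 is doubly bonded to O5. C8 also carries a hydrogen and a carbon that is a stereocentre, with a methoxy group and a methyl group on it.

Now the right-hand side of the arrow. O5 is bonded to C6 and O3 to C8, so C6-O5 and O3-C8 are the two bonds that form. Reading round the drawn product gives C8, O3, N9, C6, O5 and back to C8: a ring of five atoms. Each partner gives one oxygen to that ring, O3 from the left and O5 from the right, and the ring also holds N9 and the two carbons C6 and C8. O5-C8 drops to a single bond. C6-N9 is drawn as a double bond on this side. N9-O3 is drawn single on both sides, and both formal charges are gone. The acetyl group stays on C6, and C8 itself is now drawn as a stereocentre.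

Now the energies. What follows is electronic energy at B3LYP-D3(BJ)/def2-SVP in the gas phase wherever nothing else is named, with each barrier counted from the complex of the two partners. For the bonds, the bond orders are of Wiberg's kind, in the IAO basis and the charges are IAO charges. The path has a single stage.

The atoms to watch are C6 and O5, then O3 and C8. In the calculation, 4% into the stretch of the path in which the bonds change, the electronic energy at B3LYP-D3(BJ)/def2-SVP in the gas phase stands at 7.8 kcal/mol above the complex of the two partners; C6-O5 is 2.37 Å long (bond order 0.05), O3-C8 is 2.53 Å long (0.07).

Where does the transition state lie? The transition state lies at 43% of the stretch of the path in which the bonds change.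

How high is it? The calculation puts the climb at a barrier in electronic energy above the complex of the two partners at B3LYP-D3(BJ)/def2-SVP in the gas phase that comes to 16.8 kcal/mol, beside a barrier in electronic energy above the complex of the two partners at ωB97M-V/def2-TZVP//B3LYP-D3(BJ)/def2-SVP in the gas phase that comes to 17.9 kcal/mol.

How far have the bond changes come there? Judged by how far the bond changes have come at the transition state, 31% on average (under 40% early, over 60% late), the transition state is early; the per cent of the stretch says where it lies on the way, which is another measure.

And what do C6-O5 and O3-C8 look like at that point? 43% into the stretch of the path in which the bonds change, the electronic energy at B3LYP-D3(BJ)/def2-SVP in the gas phase stands at 16.8 kcal/mol above the complex of the two partners; C6-O5 is 1.94 Å long (bond order 0.33), O3-C8 is 2.17 Å long (0.29).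

The point at 43% of that stretch is not the path's end: its energy stands 40.3 kcal/mol above the minimum at the product end of the path. The step carries a -23.5 kcal/mol reaction energy in electronic energy between the minima at the two ends of the path at B3LYP-D3(BJ)/def2-SVP in the gas phase. With the geometries unchanged, a better level, ωB97M-V/def2-TZVP, gives this step a reaction energy of -32.1 kcal/mol.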